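Notes to self on the isopropyl shift in `CC(C)C(O)(O)CC(N)=O`, which gives `CC(C)C(N)(O)CC(=O)O`. Labelled reaction: `C[CH:5](C)[C:6](O)(C[C:4](N)=[O:1])[OH:3]>>C[CH:5](C)[C:4](N)(C[C:6](O)=[O:3])[OH:1]`.

Start with what is drawn. C6 carries two hydroxyl groups, the isopropyl carbon C5 and a methylene group. That methylene links C6 to C4, the carbon of a primary amide whose carbonyl oxygen is O1. One of the hydroxyl oxygens on C6 is O3, and it bears H3. In the product the isopropyl group sits on C4, which now also carries the amino group and a hydroxyl group made of O1 and the former H3. C6 has become the carbon of a carboxylic acid group.

Bond bookkeeping. C5-C4 forms and O1-H3 forms. C6-C5 breaks and O3-H3 breaks. C6-O3 rises to a double bond, and C4-O1 drops to a single bond. The reacting atoms make a ring of six atoms at the transition state.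

What would one expect from the structures alone? The forecaster reasoned that losing H3 would let O3 push electrons toward C6 and drive C5 out. It reasoned that taking up H3 at O1 would make C4 readier to accept the migrating carbon. The forecaster therefore expected O3-H3 to change before C6-C5, and it pictured a path in two stages, with the hydrogen transfer coming ahead of the alkyl shift. The forecaster judged the two sides to be close in energy, so the saddle point should sit midway along the bond changes. The forecaster thought that a secondary alkyl carbon with nothing to stabilise it would migrate only at great cost in energy.

Conventions before any numbers: the level is B3LYP-D3(BJ)/def2-SVP in the gas phase and the energies are given in electronic energy, unless something else is named; a barrier is counted from the minimum at the reactant end of the path. Also, the charges are IAO charges and the bond orders are of Wiberg's kind, in the IAO basis.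

Now along the path, reactant end to product end. The thing to watch at the opening point is where H3 stands between its two oxygens and where C5 stands between its two carbons: at 25% of the stretch of the path in which the bonds change the electronic energy at B3LYP-D3(BJ)/def2-SVP in the gas phase is 48.0 kcal/mol above the minimum at the reactant end of the path, with C5-C4 at 2.60 Å (bond order 0.04), O1-H3 at 1.47 Å (0.20), C6-C5 at 2.11 Å (0.64), O3-H3 at 1.02 Å (0.66).

Where is the top? The transition state comes at 43% of the stretch of the path in which the bonds change. The climb to it comes out as a 63.0 kcal/mol barrier in electronic energy above the minimum at the reactant end of the path at B3LYP-D3(BJ)/def2-SVP in the gas phase. On the same geometries the second method gives a 70.8 kcal/mol barrier in electronic energy above the minimum at the reactant end of the path at ωB97M-V/def2-TZVP//B3LYP-D3(BJ)/def2-SVP in the gas phase. On the height, the blind forecast of 52.0 kcal/mol for the barrier in electronic energy above the minimum at the reactant end of the path at B3LYP-D3(BJ)/def2-SVP in the gas phase was 11.0 kcal/mol too low. The blind forecast that the transition state would be central holds: judged by how far the bond changes have come, the transition state is central.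

Past the top, look at the same four contacts again, this time with an eye on the new carbon-carbon bond and on what remains between H3 and O3: at 74% of the stretch of the path in which the bonds change the electronic energy at B3LYP-D3(BJ)/def2-SVP in the gas phase is 47.5 kcal/mol above the minimum at the reactant end of the path, with C5-C4 at 2.14 Å (bond order 0.64), O1-H3 at 0.98 Å (0.75), C6-C5 at 2.51 Å (0.04), O3-H3 at 1.68 Å (0.11).

Do the bonds change together or one after the other? For the hydrogen pair, along the path O3-H3 and O1-H3 change together. For the new carbon-carbon bond, along the path C5-C4 lags behind O3-H3. The midpoints make this concrete: O3-H3 is half changed at 35% of the stretch of the path in which the bonds change, and C5-C4 is half changed at 60% of that stretch.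

As to the overall form of the path, the blind forecast that the path would run in two stages does not hold: along the path the bonds change in one stage. Turning to the sequence of the hydrogen transfer and the carbon-carbon cleavage: the forecast that O3-H3 would change before C6-C5 along the path stays open: the calculation does not settle it.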